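What does this reaction do to its atoms, and how large is the correction on its barrier?

Start with the drawing, and read off the groups at the reacting atoms: `CO[c:7]1[cH:4][cH:3]c(=O)o[cH:1]1.C[C:2]#[C:6]C=O>>CO[C:7]1=[CH:4][C@@H:3]2C(=O)O[C@H:1]1[C:2](C)=[C:6]2C=O`. The step drawn here, read from left to right, is a Diels-Alder reaction of a 2-pyrone with an alkyne.

The six-membered ring of `CO[c:7]1[cH:4][cH:3]c(=O)o[cH:1]1` holds five carbons and one oxygen. That oxygen is bonded to C1 and to the carbonyl carbon, and the carbonyl carbon is bonded to C3, so the ring carries an ester group within it. C1, C3 and C4 each bear one hydrogen. C1 stands next to the ring oxygen, and C3 stands next to the carbonyl carbon. C7, between C1 and C4, bears the methoxy group. Written with localised bonds, the ring has double bonds at C7-C1 and C3-C4 and a single bond at C4-C7. The four carbons C1, C7, C4 and C3 are the diene.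

The alkyne `C[C:2]#[C:6]C=O` has its triple bond at C6-C2. C2 bears a methyl group and C6 bears an aldehyde group.

Two bonds form. C1-C2 joins the diene end beside the ring oxygen to the alkyne carbon with the methyl group. C3-C6 joins the diene end beside the carbonyl carbon to the alkyne carbon with the aldehyde group. C7-C1 and C3-C4 each drop to a single bond, C4-C7 rises to a double bond, and C6-C2 becomes a double bond.

In `CO[C:7]1=[CH:4][C@@H:3]2C(=O)O[C@H:1]1[C:2](C)=[C:6]2C=O` a new ring of six carbons, C1, C2, C6, C3, C4 and C7, is bridged from C1 to C3 by the ester group. The methoxy group now stands on the double bond C4-C7, and the methyl and aldehyde groups stand on the double bond C6-C2.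

Both barriers count from the separated molecules, at B3LYP-D3(BJ)/def2-SVP, with geometries and harmonic frequencies of that level, as ideal gases at 298.15 K and 1 atm each; in this class two molecules meet at the saddle point. A Gibbs free energy of activation adds to the electronic barrier the changes in zero-point energy, thermal enthalpy and, times minus the temperature, entropy. 14.2 kcal/mol in electronic energy, 29.2 kcal/mol in free energy: a correction of +15.0 kcal/mol. By itself the entropy term is +14.4 kcal/mol: two molecules that moved freely are one unit at the saddle point, and that motion is now vibration. In the 157 reactions counted for this class the median correction is +13.5 kcal/mol, four in five from +12.4 kcal/mol to +14.8 kcal/mol; here it lies over that range. Adding 13.5 kcal/mol to the electronic barrier of each of these reactions gave the one in free energy to within 1.3 kcal/mol in at least four cases in five: the margin to keep. 14.2 kcal/mol plus 13.5 kcal/mol makes 27.7 kcal/mol; computed: 29.2 kcal/mol; the gap, 1.5 kcal/mol, lies outside the margin.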